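Bonds to make in `[CH2:9]=[N+:2]=[N-:4].COc1cccc([C:8]#[C:6]C)c1>>COc1cccc([C:8]2=[C:6](C)[CH2:9][N:2]=[N:4]2)c1`: C9-C6 and N4-C8. In the drawing no bond is lost outright, but C9-N2 drops to a single bond, and C6-C8 goes from triple to double. N2-N4 is drawn double on both sides.

Reading the atoms off the drawing: C9 is the methylene end of the diazo partner and carries two hydrogens, N2 is the central nitrogen with the formal plus charge, and N4 is the terminal nitrogen with the formal minus charge. On the alkyne, C6 carries the methyl group and C8 carries the methoxyphenyl ring. So C9 ends up bonded to the methyl-bearing carbon, and N4 to the aryl-bearing carbon. The new ring of the product has five members, C8, C6, C9, N2 and N4, with one double bond between C6 and C8 and another between N2 and N4. The product carries no formal charges.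

As drawn, from left to right, this step is a 1,3-dipolar cycloaddition of a diazo compound to an alkyne.

Note for later: the saddle point and the minima on both sides were optimised at B3LYP-D3(BJ)/def2-SVP, and every other level here is a single point on those structures.

Open questions. How high is the saddle point above the two separate molecules? How far below them does the product land? And what do the same structures give at the other levels, for the barrier and for the reaction energy?

The level is B3LYP-D3(BJ)/def2-SVP in the gas phase, the energies are given in electronic energy and a barrier is counted from the separated molecules, unless something else is named.

The climb from the two molecules to the saddle point comes out as a 16.0 kcal/mol barrier in electronic energy above the separated molecules at B3LYP-D3(BJ)/def2-SVP in the gas phase. For the step as a whole, the calculation has a reaction energy that comes to -53.5 kcal/mol in electronic energy between the separate, relaxed molecules of the two sides at B3LYP-D3(BJ)/def2-SVP in the gas phase.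

Next level to try: PBE0-D3(BJ)/def2-SVP, as a single point on those structures. The climb here comes out as a 15.3 kcal/mol barrier in electronic energy above the separated molecules at PBE0-D3(BJ)/def2-SVP//B3LYP-D3(BJ)/def2-SVP in the gas phase. The two sides of the step are separated by a reaction energy that comes to -62.2 kcal/mol in electronic energy between the separate, relaxed molecules of the two sides at PBE0-D3(BJ)/def2-SVP//B3LYP-D3(BJ)/def2-SVP in the gas phase. How far apart are the two barriers so far? Going from B3LYP-D3(BJ)/def2-SVP to PBE0-D3(BJ)/def2-SVP//B3LYP-D3(BJ)/def2-SVP, in electronic energy in the gas phase, moves the barrier, counted from the separated molecules, by 0.7 kcal/mol: the two values count as about the same.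

The last single point on the same structures comes next. Computed this way, the step has a 21.2 kcal/mol barrier in electronic energy above the separated molecules at ωB97X-D/def2-TZVP//B3LYP-D3(BJ)/def2-SVP in the gas phase. For the step as a whole, this single point gives a reaction energy that comes to -54.2 kcal/mol in electronic energy between the separate, relaxed molecules of the two sides at ωB97X-D/def2-TZVP//B3LYP-D3(BJ)/def2-SVP in the gas phase. And the shift against the level of the optimisation? Going from B3LYP-D3(BJ)/def2-SVP to ωB97X-D/def2-TZVP//B3LYP-D3(BJ)/def2-SVP, in electronic energy in the gas phase, raises the barrier, counted from the separated molecules, by 5.2 kcal/mol.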